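`C[C:3]#[N+:8][N-:9][C:4](c1ccc(Br)cc1)=[CH2:2]`

A methyl group sits on C3 and a para-bromophenyl group on C4 in the step drawn as `C[C:3]#[N+:8][N-:9][C:4](c1ccc(Br)cc1)=[CH2:2]>>C[C:3]1=[N:8][N:9]=[C:4](c2ccc(Br)cc2)[CH2:2]1`. As drawn, from left to right, this step is a 1,5-electrocyclisation of an N-vinyl nitrile imine. The reactant is an open chain running through C3, N8, N9, C4 and C2, with a formal positive charge on N8 and a formal negative charge on N9. C3 is triply bonded to N8, N9 links N8 to C4, and C4 is double-bonded to C2, a methylene end. The product is an isomer of the reactant: a neutral five-membered ring of three carbon atoms and two adjacent nitrogen atoms. The new bond is C3-C2, which joins the two ends of the chain and closes the ring. C3-N8 drops from a triple to a double bond, N9-C4 rises to a double bond, and C4-C2 drops to a single bond. No bond breaks as drawn, and both formal charges are gone on the product side. C2 is now a ring methylene between C3 and C4, each of which is double-bonded to a ring nitrogen. Each reaction energy is taken between the reactant and the product, each at its lowest located minimum; the two levels differ in how the energy is computed, not in the structures: the geometries are those of B3LYP-D3(BJ)/def2-SVP; the comparison is of electronic energies in the gas phase. This step's reaction energy reads -40.2 kcal/mol at B3LYP/def2-SVP and -41.3 kcal/mol at B3LYP-D3(BJ)/def2-SVP; the shift is -1.1 kcal/mol. In this class, with 133 steps counted, the median shift is -1.5 kcal/mol, with eight of ten between -2.1 kcal/mol and -0.7 kcal/mol; this step is among those counted and lies inside that span. Given a further step of the class, the reaction energy at B3LYP-D3(BJ)/def2-SVP is estimated as the one at B3LYP/def2-SVP less 1.5 kcal/mol; 0.8 kcal/mol is the margin, that span's farthest reach from its median; the margin tells how well the one level can stand in for the other in this class, not how accurate either is. This step by the rule: -40.2 kcal/mol less 1.5 kcal/mol comes to -41.7 kcal/mol; at B3LYP-D3(BJ)/def2-SVP the calculation gives -41.3 kcal/mol; the two values lie 0.4 kcal/mol apart, inside the margin. B3LYP-D3(BJ)/def2-SVP puts this step's reaction energy too high: on the same geometries ωB97M-V/def2-TZVP gives -51.7 kcal/mol.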